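`F[C@:7]1(CC2CC2)[N:2]=[N:8]1`

C7 is the carbon to watch. It carries a fluorine and a methylene group, and that methylene is attached to a cyclopropane ring. The other two bonds of C7 go to N2 and N8, and those two nitrogens are joined to each other by a double bond. The molecule as drawn holds two rings of three atoms each. Written out with labels, the step is `F[C@:7]1(CC2CC2)[N:2]=[N:8]1>>F[C:7]CC1CC1.[N:2]#[N:8]`. As drawn, from left to right, this step is a loss of dinitrogen from a diazirine to a carbene.

Now read the two sides against each other. Two bonds break, C7-N2 and C7-N8. N2-N8 is drawn double on the left and triple on the right, in the free `N#N`. The methylene and the cyclopropane ring look the same on both sides, and C7 ends up bonded only to the fluorine and the methylene.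

Open questions for later me: how high is the saddle point for this step? How far does that number differ from level to level on the same structures? What energy separates the two sides at each level?

The reactant, the saddle point and the products were all optimised at one level, B3LYP-D3(BJ)/def2-SVP, and each further level is a single point on those structures. For everything below, the level is B3LYP-D3(BJ)/def2-SVP in the gas phase, the energies are given in electronic energy and a barrier is counted from the reactant at its lowest located minimum, unless something else is named.

Barriers, then, beginning at the geometry's own level: the calculation arrives at a 36.6 kcal/mol barrier in electronic energy above the reactant at its lowest located minimum at B3LYP-D3(BJ)/def2-SVP in the gas phase. The first single point gives a 36.9 kcal/mol barrier in electronic energy above the reactant at its lowest located minimum at B3LYP/def2-SVP//B3LYP-D3(BJ)/def2-SVP in the gas phase. Next in my notes comes a 41.8 kcal/mol barrier in electronic energy above the reactant at its lowest located minimum at M06-2X/6-31G(d)//B3LYP-D3(BJ)/def2-SVP in the gas phase. The last entry is a 40.7 kcal/mol barrier in electronic energy above the reactant at its lowest located minimum at M06-2X/6-311+G(d,p)//B3LYP-D3(BJ)/def2-SVP in the gas phase.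

Now the two sides of the step, in the same order of levels. The optimisation level itself yields a reaction energy of 14.6 kcal/mol in electronic energy between the separate, relaxed molecules of the two sides at B3LYP-D3(BJ)/def2-SVP in the gas phase. The first single point comes out at a reaction energy of 11.6 kcal/mol in electronic energy between the separate, relaxed molecules of the two sides at B3LYP/def2-SVP//B3LYP-D3(BJ)/def2-SVP in the gas phase. After that stands a reaction energy of 17.6 kcal/mol in electronic energy between the separate, relaxed molecules of the two sides at M06-2X/6-31G(d)//B3LYP-D3(BJ)/def2-SVP in the gas phase. The final entry is a reaction energy of 12.3 kcal/mol in electronic energy between the separate, relaxed molecules of the two sides at M06-2X/6-311+G(d,p)//B3LYP-D3(BJ)/def2-SVP in the gas phase.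

Last job: write each barrier as a shift from the geometry's own level, keeping the same sequence. Set against B3LYP-D3(BJ)/def2-SVP, B3LYP/def2-SVP//B3LYP-D3(BJ)/def2-SVP moves the barrier, counted from the reactant at its lowest located minimum, by 0.3 kcal/mol: the two values count as about the same; both barriers are in electronic energy in the gas phase. For the next single point, set against B3LYP-D3(BJ)/def2-SVP, M06-2X/6-31G(d)//B3LYP-D3(BJ)/def2-SVP raises the barrier, counted from the reactant at its lowest located minimum, by 5.2 kcal/mol; both barriers are in electronic energy in the gas phase. And for the final one, set against B3LYP-D3(BJ)/def2-SVP, M06-2X/6-311+G(d,p)//B3LYP-D3(BJ)/def2-SVP raises the barrier, counted from the reactant at its lowest located minimum, by 4.1 kcal/mol; both barriers are in electronic energy in the gas phase.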